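Bonds to break in `CS[C:11]1=[C:5](C)[C@H:10]2[O:8][C:2](=O)[C@:6]1(Cl)[CH:4]=[CH:7]2>>O=[C:2]=[O:8].CS[c:11]1[c:6](Cl)[cH:4][cH:7][cH:10][c:5]1C`: C6-C2 and C10-O8, and the drawing has no bond forming between atoms that start apart.

As drawn, from left to right, this step is a retro-Diels-Alder loss of carbon dioxide from the bicyclic adduct of a 2-pyrone and an alkyne.

The reactant is a bicyclic lactone with two bridgehead carbons, C6 and C10, joined by three bridges of two atoms each. The lactone bridge runs from C6 through C2 and O8 to C10, and C2 carries the carbonyl oxygen. Another bridge is the C4-C7 double bond, with one hydrogen on each of its carbons; C4 is bonded to C6 and C7 to C10. The remaining bridge is the C11-C5 double bond: C11 is bonded to C6 and carries the methylthio group, while C5 is bonded to C10 and carries a methyl group. At the bridgeheads, C6 bears chlorine and C10 bears hydrogen. The six carbons C11, C5, C10, C7, C4 and C6 form one ring. In the products that ring is a benzene ring, with chlorine on C6 and hydrogen on C10. The other product is carbon dioxide, where O8-C2 rises to a double bond and C2 holds both oxygens.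

In this class one molecule passes through the saddle point; its barriers here are measured from the reactant at its lowest located minimum, at B3LYP-D3(BJ)/def2-SVP, gas phase, on that level's own geometries and harmonic frequencies. The zero-point energy is the vibrational energy left at absolute zero; the saddle point's share less the starting point's is added to the electronic barrier. This step's barrier is 15.3 kcal/mol in electronic energy and 13.6 kcal/mol with zero-point energy: a correction of -1.7 kcal/mol. -1.7 kcal/mol is the median correction over 356 of the class's steps, and -1.9 kcal/mol to -1.5 kcal/mol holds four in five of them; the step told here lies inside that range. An estimate for a further step of the class: its electronic barrier with 1.7 kcal/mol taken off, give or take 0.2 kcal/mol; at least four counted steps in five bear that out. Here: 15.3 kcal/mol less 1.7 kcal/mol leaves 13.6 kcal/mol, against 13.6 kcal/mol computed: 0.0 kcal/mol apart, inside the margin.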